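Take the drawing in front of you, and start with what sits on and beside the reacting atoms: `COC(=O)[C@:7]12C[C@H](F)[C@H:3]([CH:6]=[CH:2]1)[O:8][C:9]2=O>>COC(=O)[C:7]1=[CH:2][CH:6]=[CH:3][C@@H](F)C1.O=[C:9]=[O:8]`. As drawn, from left to right, this step is a retro-Diels-Alder loss of carbon dioxide from the bicyclic adduct of a 2-pyrone and an alkene. What do you find at C7? This bridgehead carbon of the reactant carries the methyl ester group and has no hydrogen. What stands at the other bridgehead, C3? It has one hydrogen, and the ring carbon next to it bears the fluorine. Now look at the bridge that holds the lactone: its carbonyl carbon, C9, is bound to C7, and its ring oxygen, O8, is bound to C3. Which bonds are gone on the product side? Two break, C7-C9 and C3-O8, and both belong to that bridge. Which bonds are new between atoms that were unbound? There are none. The two atoms C9 and O8 leave in `O=[C:9]=[O:8]`, carbon dioxide, and O8-C9 rises to a double bond. The other molecule on the product side is `COC(=O)[C:7]1=[CH:2][CH:6]=[CH:3][C@@H](F)C1`, a ring of six carbons with two carbon-carbon double bonds joined by one single bond. In that ring, C7-C2 rises to a double bond, C6-C3 rises to a double bond, and C2-C6 drops to a single bond. The ester group ends on a doubly bonded carbon, C7, and the fluorine-bearing carbon ends beside doubly bonded C3. The level is B3LYP-D3(BJ)/def2-SVP in the gas phase, for geometries and harmonic frequencies too; the two reaction energies told here are taken between the separate, relaxed molecules of the two sides, as the product side's energy less the reactant side's; in this class one molecule becomes two; 298.15 K, every species an ideal gas at 1 atm. A correction of -15.0 kcal/mol leads from this step's reaction energy of -9.1 kcal/mol in electronic energy to -24.1 kcal/mol in free energy. One molecule ends as two, so vibration has turned into free motion: the entropy term alone comes to -13.1 kcal/mol; the remaining -1.9 kcal/mol of the correction comes from zero-point energy and thermal enthalpy. Over all 8,144 computed steps in which one molecule becomes two, whatever their class, none larger than 24 non-hydrogen atoms, the correction has a median of -15.1 kcal/mol, and four in five lie between -17.1 kcal/mol and -13.3 kcal/mol; without a class to go by, the estimate is the electronic reaction energy less 15.1 kcal/mol, give or take 2.0 kcal/mol. That margin comes from the steps counted, most of which lose a small molecule, and does not hold for every class: many steps that split a molecule take off about 18 kcal/mol. In this one class 384 steps are counted: median correction -15.2 kcal/mol, four fifths of them between -15.6 kcal/mol and -14.8 kcal/mol; this step lies inside that range. With the class known, take 15.2 kcal/mol off a further step's electronic reaction energy to get the one in free energy, with a margin of 0.4 kcal/mol, that range's farthest reach from its median; a margin here is on the correction alone, not on the reaction energy's own accuracy. Worked on this step, the rule by the count of molecules gives -24.2 kcal/mol; computed: -24.1 kcal/mol; 0.1 kcal/mol apart, inside the count's margin of 2.0 kcal/mol. With the class known, -9.1 kcal/mol less 15.2 kcal/mol comes to -24.3 kcal/mol, which leaves 0.2 kcal/mol to the computed -24.1 kcal/mol, inside the class's margin of 0.4 kcal/mol; on this step the rule by the count of molecules is the closer of the two.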